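How high is the barrier for this step? We turn to the drawing: `[Pd+:6](<-[OH:3][B-:4](O)([c:2]1cccs1)O)([c:1]1c(C(=O)Nc2ccccn2)n2CCS(=O)(=O)c2n1)<-[P:5](c1ccccc1-c1ccccc1)(C(C)(C)C)C(C)(C)C>>[Pd:6](<-[OH:3][B:4](O)O)([c:2]1sccc1)(<-[P:5](C(C)(C)C)(c1c(cccc1)-c1ccccc1)C(C)(C)C)[c:1]1nc2n(c1C(=O)Nc1ccccn1)CCS2(=O)=O`. What happens here is the transmetalation of an aryl boronate to palladium. Pd6 carries biphenylyl di-tert-butylphosphine through P5. The drawing puts a positive charge on Pd6 and a negative charge on B4. Pd6 also holds O3 and C1, a carbon of an imidazole ring that is fused to a five-membered ring sulfone and carries a pyridyl amide on its neighbouring carbon. O3 links Pd6 to B4, which carries two hydroxyl groups besides. At the start C2 is bound to B4 and already reaches the fourth site on Pd6. A neural network potential named OrbMol v2 provided geometries and energies.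

The forecaster, seeing only the drawing, pictured a cationic square of ligands on palladium held to an anionic boronate by O3, and took the step for a slide of C2 from boron to metal that asked little reorganisation. It judged the thienyl carbon electron-rich and its ring able to carry positive charge, while the electron-poor aryl at C1, with its sulfone and amide, made Pd6 more eager for attack, and it therefore pegged the barrier as small. The four-membered ring through Pd6, O3, B4 and C2 counted as strained but preorganised, and the bulky phosphine seemed to suit a crowded, low-coordinate centre. For the overall energy it weighed the collapse of the charge separation in the gas phase and the new bond between metal and carbon against the weak donor left at O3 and the thienyl sitting opposite P5, and it called the step strongly downhill. That pointed to a saddle early to middling, with the forming bond already fairly short and the breaking bond stretched part of the way.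

We follow the atoms first. The bond Pd6-C2 is completed, and C2-B4 is lost. At the saddle point C2 stands opposite P5, and O3 opposite C1. Pd6-C2 is 2.38 Å at the start, 2.14 Å in the transition structure and 2.04 Å at the end. On the forming bond at the transition state the forecaster named 2.25 Å, which is 0.11 Å too long. At the start C2-B4 is 1.66 Å, at the saddle point 1.98 Å. The forecast of 1.85 Å for the breaking bond at the saddle point ended up 0.13 Å too short. The total of the angles between the oxygens at B4 reads 343° in the transition state, against 330° at the start and 360° at the end. The angle C2-Pd6-O3 reads 77° in the transition state, against 67° at the start and 87° at the end. Pd6-O3 runs from 2.11 Å at the start to 2.14 Å in the transition state. At the saddle point the angle C1-Pd6-O3 comes to 166°; it is 168° at the start and 169° at the end. The potential was fitted to ωB97M-V/def2-TZVPD. At the start Pd6-P5 is 2.35 Å, at the saddle point 2.40 Å, at the end 2.47 Å. Counting starts at the starting form, with gas-phase electronic energy, unless said otherwise. The step costs a 6.2 kcal/mol barrier in electronic energy. The path began from one initial conformer. The guess for the barrier in electronic energy, 8.0 kcal/mol, lay 1.8 kcal/mol too high. Alongside it stands a free energy barrier of 5.6 kcal/mol at 298 K (low modes after Grimme). Counted from the start, the final form is 10.5 kcal/mol lower in electronic energy. The forecast of -20.0 kcal/mol for end minus start in electronic energy turned out 9.5 kcal/mol too low. In free energy at 298 K the end lies at -11.1 kcal/mol against the start. The profile also holds a barrier of 16.7 kcal/mol in electronic energy for the way back. No further arrangement of the groups round palladium was computed.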